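Let's start at the left of the board, with `C[C:3](O)([CH:6]=O)[C:7](C)(C)[OH:8]>>C[C:3](O)=[C:7](C)C.O=[CH:6][OH:8]`. C3 carries a methyl group, a hydroxyl group and the formyl carbon C6, and it is bonded to C7. C7 carries two methyl groups and the hydroxyl oxygen O8. Neither C3 nor C7 has a hydrogen atom on it. C6 has one hydrogen atom and a doubly bonded oxygen.

Now we read across the arrow. On the right, C3 still has its methyl and hydroxyl groups, C7 still has its two methyl groups, and a double bond joins the two carbons. C6 ends up in the one-carbon acid with O8 attached, and O8 has kept its hydrogen atom. So we write the changes on the board: C6-O8 forms, C3-C6 breaks, C7-O8 breaks, and C3-C7 rises to a double bond. At the saddle point the reacting atoms C3, C6, O8 and C7 form a ring of four atoms. We optimise that saddle point and the minima on both sides at B3LYP-D3(BJ)/def2-SVP in the gas phase, and every other level here is a single point on those geometries.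

How high is this saddle point? How far apart are the numbers from level to level? And what separates the two ends of the path? We take these questions in turn.

One convention comes before any energy: barriers are counted from the minimum at the reactant end of the path; unless something else is named they are given in electronic energy, in the gas phase, at B3LYP-D3(BJ)/def2-SVP. For this saddle point the calculation gives a barrier of 47.2 kcal/mol in electronic energy above the minimum at the reactant end of the path at B3LYP-D3(BJ)/def2-SVP in the gas phase. Next on the board comes a barrier of 47.0 kcal/mol in electronic energy above the minimum at the reactant end of the path at B3LYP/def2-SVP//B3LYP-D3(BJ)/def2-SVP in the gas phase. A further single point brings a barrier of 54.7 kcal/mol in electronic energy above the minimum at the reactant end of the path at M06-2X/def2-TZVP//B3LYP-D3(BJ)/def2-SVP in the gas phase. The remaining one brings a barrier of 51.7 kcal/mol in electronic energy above the minimum at the reactant end of the path at ωB97M-V/def2-TZVP//B3LYP-D3(BJ)/def2-SVP in the gas phase.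

Now the two ends of the path. Here we start with a -13.3 kcal/mol reaction energy in electronic energy between the minima at the two ends of the path at B3LYP-D3(BJ)/def2-SVP in the gas phase. Beside it we write a -16.8 kcal/mol reaction energy in electronic energy between the minima at the two ends of the path at B3LYP/def2-SVP//B3LYP-D3(BJ)/def2-SVP in the gas phase. The next entry is a -6.4 kcal/mol reaction energy in electronic energy between the minima at the two ends of the path at M06-2X/def2-TZVP//B3LYP-D3(BJ)/def2-SVP in the gas phase. The list closes with a -6.2 kcal/mol reaction energy in electronic energy between the minima at the two ends of the path at ωB97M-V/def2-TZVP//B3LYP-D3(BJ)/def2-SVP in the gas phase.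

Let's return to the saddle point and take the shifts one at a time, in the order we have used on the board. Going from B3LYP-D3(BJ)/def2-SVP to B3LYP/def2-SVP//B3LYP-D3(BJ)/def2-SVP, in electronic energy in the gas phase, moves the barrier, counted from the minimum at the reactant end of the path, by 0.2 kcal/mol, which counts as about the same. Then, going from B3LYP-D3(BJ)/def2-SVP to M06-2X/def2-TZVP//B3LYP-D3(BJ)/def2-SVP, in electronic energy in the gas phase, raises the barrier, counted from the minimum at the reactant end of the path, by 7.5 kcal/mol. And finally, going from B3LYP-D3(BJ)/def2-SVP to ωB97M-V/def2-TZVP//B3LYP-D3(BJ)/def2-SVP, in electronic energy in the gas phase, raises the barrier, counted from the minimum at the reactant end of the path, by 4.5 kcal/mol.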